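On seeing the structures, the forecaster thought of a methyl group that should hop from nitrogen onto the oxygen next door. The reactant `C=C(C)[N+:8](C)([CH3:1])[O-:3]` carries a formal positive charge on N8 and a formal negative charge on O3, and N8 also holds an isopropenyl group and two methyl groups, one of them C1. The product `C=C(C)[N:8](C)[O:3][CH3:1]` is drawn with no formal charges and has C1 on O3. Between the two drawings C1-N8 breaks and C1-O3 forms. O3 is bonded to N8 on both sides, so the three reacting atoms make a three-membered ring at the saddle point.

The forecaster reasoned that a methyl carbon has no spare orbitals of its own to lend to such a bridge. It expected a tight triangle and a costly climb. The forecaster thought that the isopropenyl group could conjugate with the lone pair emerging on nitrogen, and that this would help the product and, to a smaller degree, the saddle point. The forecaster reasoned that the second methyl group would add nothing special. It expected the neutral product to sit below the charge-separated reactant, and it reasoned that a transition state of an energy-releasing step should not be late. The forecaster argued that the small ring would force both partial bonds to be developed, so it guessed a central transition state. For the geometry it expected the methyl carbon roughly equidistant from nitrogen and oxygen, with both partial bonds stretched. It guessed that the forming bond would be the slightly shorter of the two, since it reasoned that a finished bond to oxygen should be shorter than the original bond to nitrogen. The forecaster weighed the cost of the bridge against the help from the vinyl group and the drive to cancel the charges, and that weighing would give its barrier.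

Now the geometry of the triangle. The calculation gives lengths of 1.91 Å for C1-O3 and 1.83 Å for C1-N8 at the transition state. The guess that the forming bond would be the shorter of the two does not hold. A word on the bookkeeping: bond orders are Wiberg bond orders in the IAO basis and charges are IAO charges, at B3LYP-D3(BJ)/def2-SVP on the data set's geometries. With that, the calculation gives a C1-O3 bond order of 0.40 at the transition state and a C1-N8 bond order of 0.48. On how far each has come: C1-O3 has made 38% of its change in bond order, and C1-N8 has made 49% of its change in bond order. For the pair, the two forming and breaking bonds have made 43% of their change in bond order on average. The charges found are 0.08 e on N8, -0.16 e on C1 and -0.56 e on O3.

What remains is the energy. Here energies are given in electronic energy at B3LYP-D3/TZVP in the gas phase, unless something else is named, and a barrier is counted from the reactant as the data set optimised it on its own. The energies are the RGD1 data set's own, at B3LYP-D3/TZVP; the set assigned the saddle point to this reaction with a trained classifier and reports no path followed from it at a DFT level; bond orders and charges are ours, at B3LYP-D3(BJ)/def2-SVP on the data set's geometries. The calculation gives a barrier of 52.4 kcal/mol in electronic energy at B3LYP-D3/TZVP in the gas phase (above the reactant as the data set optimised it on its own). For the balance of the two sides it gives a reaction energy of -17.5 kcal/mol in electronic energy at B3LYP-D3/TZVP in the gas phase (between the molecules of the two sides, each as the data set optimised it on its own). For the way back it gives a reverse barrier of 69.9 kcal/mol in electronic energy at B3LYP-D3/TZVP in the gas phase (above the product as the data set optimised it on its own).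

The verdicts come guess by guess. On the forming bond, the blind forecast of 2.00 Å for C1-O3 at the transition state came out 0.09 Å too long, which counts as a hit. On the breaking bond, the forecast of 2.05 Å for C1-N8 came out 0.22 Å too long. On the look of the saddle point, the blind forecast that the transition state would be central holds: the transition state is central. On the height of the climb, the blind forecast of 45.0 kcal/mol for the barrier in electronic energy at B3LYP-D3/TZVP in the gas phase (above the reactant as the data set optimised it on its own) came out 7.4 kcal/mol too low.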